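The single change between the two reactions stands on the alkyne: `C#CCC(F)(F)F` in the trifluoromethyl member, `C#CCCCC` in the propyl member. Both alkynes meet the same partner, `CC(C)/[CH:2]=[S+:7]/[O-:6]`, and the reaction as drawn for the trifluoromethyl member is `CC(C)/[CH:2]=[S+:7]/[O-:6].FC(F)(F)C[C:1]#[CH:3]>>CC(C)[C@H:2]1[S:7][O:6][CH:3]=[C:1]1CC(F)(F)F`. C2-C1 and O6-C3 are the two bonds that form, and the product holds a ring of five atoms: C1, C2, S7, O6 and C3. C2-S7 drops to a single bond, and C1-C3 drops from a triple to a double bond. Each varied group is bonded to a methylene carbon, and that methylene carbon is bonded to C1, an atom that gains a bond. So the change lies beyond the neighbour of a reacting atom.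

Does a change at that distance reach the barrier at all? What happens to the bond that forms at C1, and to the one that forms at C3? Where does each reaction end?

The barrier comes first. Here the level is ωB97M-V/def2-TZVP//B3LYP-D3(BJ)/def2-SVP in the gas phase, energies are told in electronic energy and a barrier is measured from the separated molecules, save where something else is named. Going from the trifluoromethyl member to the propyl member raises the barrier in electronic energy above the separated molecules at ωB97M-V/def2-TZVP//B3LYP-D3(BJ)/def2-SVP in the gas phase by 1.3 kcal/mol, from 22.2 kcal/mol to 23.5 kcal/mol.

Now the two transition states, each with the reacting atoms in a ring of five atoms. By bond order is meant the Wiberg bond order in the IAO basis, at B3LYP-D3(BJ)/def2-SVP. The bond to ask about now is C2-C1, which forms at C1, the atom that carries the methylene carbon. The optimised structures place C2-C1 at 2.29 Å at the transition state of the trifluoromethyl member, against C2-C1 at 2.26 Å at the transition state of the propyl member. Then comes O6-C3, which closes the ring at C3, the terminal carbon of the alkyne. The two members are about the same in the O6-C3 distance, the share of its change in bond order that C2-C1 has made and the share of its change in bond order that O6-C3 has made, all at the transition state.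

How evenly do the two new bonds advance within each member? At the transition state of the trifluoromethyl member, C2-C1 and O6-C3 are about equally far along; at the transition state of the propyl member, C2-C1 and O6-C3 are about equally far along. And where on the path does the saddle point lie? The transition state is early in both members.

Now the end of the step, the closed ring. The reaction energy in electronic energy between the separate, relaxed molecules of the two sides at ωB97M-V/def2-TZVP//B3LYP-D3(BJ)/def2-SVP in the gas phase for the trifluoromethyl member, -54.2 kcal/mol, is lower than that for the propyl member, -51.8 kcal/mol.

Beside the first pair of barriers stands a second: the barrier in electronic energy above the separated molecules at B3LYP-D3(BJ)/def2-SVP in the gas phase for the trifluoromethyl member, 11.6 kcal/mol, is lower than that for the propyl member, 12.7 kcal/mol.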